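Let us look at what sits on the reacting atoms as drawn: `C/[CH:4]=[CH:5]/[CH2:7][O:6]/[CH:1]=[CH:9]\c1ccc(C(F)(F)F)cc1>>C[C@@H:4]([CH:5]=[CH2:7])[C@@H:9](c1ccc(C(F)(F)F)cc1)[CH:1]=[O:6]`. On the left, C4 carries a methyl group and is double-bonded to C5. C5 is joined to the methylene carbon C7, and C7 to O6. On the far side of that oxygen, C1 carries only a hydrogen and is double-bonded to C9, and C9 bears a phenyl ring with a trifluoromethyl group across from its point of attachment.

The step drawn here, read from left to right, is a Claisen-type [3,3]-sigmatropic rearrangement of an allyl vinyl or allyl aryl ether, sulfide or amine.

Reading the two sides against each other, we see that the C9-C4 bond forms and O6-C7 breaks. C1-O6 rises to a double bond, and so does C7-C5. C9-C1 drops to a single bond, and so does C5-C4. On the right, C1 is an aldehyde carbon and C5 and C7 make up a vinyl group on C4.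

The saddle point and the minima on both sides are optimised at B3LYP-D3(BJ)/def2-SVP, and every other level here is a single point on those geometries. The atoms C4, C5, C7, O6, C1 and C9 form the ring of six reacting atoms at the saddle point, and its shape is a boat. So we have two questions for the board. How high is the barrier at the level of the geometry? And what does each other level give for this one saddle point?

The level is B3LYP-D3(BJ)/def2-SVP in the gas phase, the energies are given in electronic energy and a barrier is counted from the reactant at its lowest located minimum, unless something else is named.

Our opening entry is a barrier that comes to 26.9 kcal/mol in electronic energy above the reactant at its lowest located minimum at B3LYP-D3(BJ)/def2-SVP in the gas phase. Beside it we write a barrier that comes to 32.8 kcal/mol in electronic energy above the reactant at its lowest located minimum at B3LYP/def2-SVP//B3LYP-D3(BJ)/def2-SVP in the gas phase. The next line carries a barrier that comes to 34.0 kcal/mol in electronic energy above the reactant at its lowest located minimum at M06-2X/6-311+G(d,p)//B3LYP-D3(BJ)/def2-SVP in the gas phase. Under that goes a barrier that comes to 35.4 kcal/mol in electronic energy above the reactant at its lowest located minimum at M06-2X/6-31G(d)//B3LYP-D3(BJ)/def2-SVP in the gas phase. Then we have a barrier that comes to 30.2 kcal/mol in electronic energy above the reactant at its lowest located minimum at PBE0-D3(BJ)/def2-TZVP//B3LYP-D3(BJ)/def2-SVP in the gas phase. The column closes with a barrier that comes to 33.4 kcal/mol in electronic energy above the reactant at its lowest located minimum at ωB97X-D/def2-TZVP//B3LYP-D3(BJ)/def2-SVP in the gas phase.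

Now the reaction energies, taken in the same order. The step starts with a -9.8 kcal/mol reaction energy in electronic energy between the reactant and the product, each at its lowest located minimum at B3LYP-D3(BJ)/def2-SVP in the gas phase. Its neighbour on the board is a -4.8 kcal/mol reaction energy in electronic energy between the reactant and the product, each at its lowest located minimum at B3LYP/def2-SVP//B3LYP-D3(BJ)/def2-SVP in the gas phase. We continue with a -12.7 kcal/mol reaction energy in electronic energy between the reactant and the product, each at its lowest located minimum at M06-2X/6-311+G(d,p)//B3LYP-D3(BJ)/def2-SVP in the gas phase. Then comes a -11.8 kcal/mol reaction energy in electronic energy between the reactant and the product, each at its lowest located minimum at M06-2X/6-31G(d)//B3LYP-D3(BJ)/def2-SVP in the gas phase. After that we note a -10.6 kcal/mol reaction energy in electronic energy between the reactant and the product, each at its lowest located minimum at PBE0-D3(BJ)/def2-TZVP//B3LYP-D3(BJ)/def2-SVP in the gas phase. The last line holds a -13.3 kcal/mol reaction energy in electronic energy between the reactant and the product, each at its lowest located minimum at ωB97X-D/def2-TZVP//B3LYP-D3(BJ)/def2-SVP in the gas phase.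

How far does each barrier stand from the one at the level of the geometry? We take the dispersion term on its own, and then the other levels one at a time.

At B3LYP-D3(BJ)/def2-SVP, in electronic energy, the D3(BJ) dispersion term lowers the barrier, counted from the reactant at its lowest located minimum, by 5.9 kcal/mol.

Going down the column, in electronic energy in the gas phase, the change from B3LYP-D3(BJ)/def2-SVP to M06-2X/6-311+G(d,p)//B3LYP-D3(BJ)/def2-SVP raises the barrier, counted from the reactant at its lowest located minimum, by 7.1 kcal/mol.

On the next line, in electronic energy in the gas phase, the change from B3LYP-D3(BJ)/def2-SVP to M06-2X/6-31G(d)//B3LYP-D3(BJ)/def2-SVP raises the barrier, counted from the reactant at its lowest located minimum, by 8.5 kcal/mol.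

Then, in electronic energy in the gas phase, the change from B3LYP-D3(BJ)/def2-SVP to PBE0-D3(BJ)/def2-TZVP//B3LYP-D3(BJ)/def2-SVP raises the barrier, counted from the reactant at its lowest located minimum, by 3.3 kcal/mol.

And at the foot of the column, in electronic energy in the gas phase, the change from B3LYP-D3(BJ)/def2-SVP to ωB97X-D/def2-TZVP//B3LYP-D3(BJ)/def2-SVP raises the barrier, counted from the reactant at its lowest located minimum, by 6.5 kcal/mol.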